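Start with what sits on the reacting atoms in `C1CCN([C:4]([CH2:5][CH2:6][CH:9]=[CH2:1])=[CH2:7])C1>>C1CCN([C:4](=[CH2:5])[CH2:7][CH2:1][CH:9]=[CH2:6])C1`: a pyrrolidine ring, bonded through its nitrogen to C4, and nothing but hydrogen on the other five. As drawn, from left to right, this step is a Cope rearrangement.

What is the molecule on the left? Follow its chain of six carbons: C7, C4, C5, C6, C9, C1. There is a double bond at each end of the chain, one joining C4 and C7, the other joining C9 and C1. Between them stand two methylene groups, C5 and C6, joined by a single bond. C7 and C1 are methylene ends, each bearing two hydrogens. C9 bears one hydrogen. C4 bears the ring nitrogen and no hydrogen. The five-membered ring takes part in none of the bond changes, and its nitrogen stays on C4 from left to right.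

Which bonds change? C1-C7 forms, and this new bond joins the two methylene ends. C6-C5 breaks, and that is the bond between the two methylene groups. C4-C7 drops to a single bond, and so does C1-C9. C5-C4 rises to a double bond, and so does C9-C6.

What is new on the right? Drop the labels and the two structures are one and the same: again a chain with the pyrrolidine ring on a carbon that bears a methylene end, only now C5 is that end, and C6 is the methylene end at the far terminus. In the calculation, the reacting atoms at the saddle point form a ring of six atoms, in a chair.

Barriers from the reactant at its lowest located minimum, in electronic energy, in the gas phase, on geometries optimised at B3LYP-D3(BJ)/def2-SVP. 34.7 kcal/mol at M06-2X/def2-TZVP, 36.6 kcal/mol at ωB97M-V/def2-TZVP: this step's barrier moves by +1.9 kcal/mol between the two. That move has a median of +2.2 kcal/mol in its class (506 steps computed alike) and runs from +1.8 kcal/mol to +2.8 kcal/mol in eight of ten: this step lies inside that span. For a next step of this class computed alike: add the class's median to the barrier at M06-2X/def2-TZVP and allow for 0.6 kcal/mol: so near the sum came to the barrier at ωB97M-V/def2-TZVP in eight of ten or more of these steps. Tried on this step: 36.9 kcal/mol expected, 36.6 kcal/mol found at ωB97M-V/def2-TZVP: off by 0.3 kcal/mol, inside the allowance.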